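Take the groups on and next to the reacting atoms, as you can read them off the drawing: `[O:7]=[C:4]=[CH2:5].CN(C)[C:3](=O)[NH:8]N>>CN(C)[C:3](=O)[CH2:5][C:4](=[O:7])[NH:8]N`. The steps of one class all share one pattern of changing bonds between the same elements; in this step a carbon-carbon bond forms, a carbon-nitrogen bond forms, a carbon-nitrogen bond breaks and a carbon-carbon double bond becomes a single bond; the members are steps that start from two molecules, taken from a public data set and computed anew. The sorting looks at the changing bonds and at which of them share an atom, at nothing beyond in the molecules; the members hold up to 10 non-hydrogen atoms.

What do you have on the left? One molecule is ketene: C5 is a methylene end with two hydrogens, double-bonded to C4, and C4 carries O7 by a further double bond. The other molecule has a carbonyl carbon, C3, which bears an oxygen, a dimethylamino group and N8. N8 carries one hydrogen and an amino group.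

Which bonds change? Two bonds form and one breaks. C5-C3 is a new bond, and it joins the methylene end of the ketene to the carbonyl carbon of its partner. N8-C4 is a new bond as well, running from the nitrogen that bears one hydrogen to the central carbon of the ketene. N8-C3 breaks, and C5-C4 drops to a single bond.

And at the saddle point? Four of the five labelled atoms, C3, C4, C5 and N8, form a ring there, and O7 lies outside it.

What is new in the product? The methylene carbon C5 now stands between two carbonyl carbons: C3 bears its oxygen and the dimethylamino group, and C4 bears O7 and N8 with its amino group.

Both barriers are electronic energies in the gas phase, counted from the separated molecules, on geometries from B3LYP-D3(BJ)/def2-SVP. 38.7 kcal/mol at B3LYP/def2-SVP, 31.2 kcal/mol at B3LYP-D3(BJ)/def2-SVP: this step's barrier moves by -7.5 kcal/mol between the two. Among the 217 steps of its class computed alike the median move is -7.1 kcal/mol; between -9.3 kcal/mol and -5.9 kcal/mol lie eight of ten: this step lies inside that span. For a next step of this class computed alike, add the class's median to its barrier at B3LYP/def2-SVP and allow 2.2 kcal/mol either way for the barrier at B3LYP-D3(BJ)/def2-SVP: of the steps counted, eight of ten or more bear that out. This step's own barriers, 38.7 kcal/mol at B3LYP/def2-SVP and 31.2 kcal/mol at B3LYP-D3(BJ)/def2-SVP, differ by 7.5 kcal/mol; with the median added the sum reads 31.6 kcal/mol and misses by 0.4 kcal/mol: within the allowance. This step is itself among the 217 steps counted.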